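`C=C[C:5]#[N+:7][O-:8].c1coc([CH:9]=[O:3])n1>>C=C[C:5]1=[N:7][O:8][C@@H:9](c2ncco2)[O:3]1`

`[CH:5]#[N+:7][O-:8].c1coc([CH:9]=[O:3])n1>>c1coc([C@H:9]2[O:8][N:7]=[CH:5][O:3]2)n1`

Each of the two reactions drawn here, read from left to right, is a 1,3-dipolar cycloaddition of a nitrile oxide to a carbonyl group.

Both reactions share one aldehyde partner and one set of reacting atoms. The aldehyde is built on an oxazole ring, five-membered with one oxygen and one nitrogen, and the ring carbon between these two heteroatoms bears a formyl group. C9 is the formyl carbon, doubly bonded to O3. The nitrile oxide brings three reacting atoms: C5 is triply bonded to N7, N7 carries a formal positive charge, and O8, singly bonded to N7, carries a formal negative charge. In both reactions two bonds form, C5-O3 and O8-C9. The carbonyl bond O3-C9 drops to a single bond, C5-N7 is a double bond in the product, and no bond breaks outright. The one group that differs stands on C5, an atom that gains a bond: the vinyl member has a vinyl group there, the hydrogen member a hydrogen atom. Each product is a five-membered ring of C5, N7, O8, C9 and O3. C9 bears a hydrogen atom and the intact oxazole ring, and C5 keeps the varied group, with the vinyl double bond as drawn in the reactant.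

One set of geometries, from B3LYP-D3(BJ)/def2-SVP, serves both kinds of energy, and the harmonic frequencies come from there too; two barriers that lie 1.0 kcal/mol or less apart count as too close to call; every barrier below is computed at B3LYP-D3(BJ)/def2-SVP in the gas phase; a barrier means, for both members, the height above the separated molecules; the free energies are for 298.15 K, each molecule taken as an ideal gas at 1 atm; at the saddle point the two molecules move as one: of two molecules' translation and rotation only one molecule's is left, and the free energy counts that loss where the electronic energy does not. In electronic energy the barrier is 7.8 kcal/mol for the vinyl member and 12.4 kcal/mol for the hydrogen member, a gap of 4.6 kcal/mol with the vinyl member as the lower. The vinyl member comes to a barrier of 21.2 kcal/mol in free energy, the hydrogen member to one of 24.7 kcal/mol; the vinyl member's is the lower by 3.5 kcal/mol. The change from electronic energy to free energy moves the vinyl member's barrier by +13.4 kcal/mol and the hydrogen member's by +12.3 kcal/mol: the gap (the hydrogen member's barrier less the vinyl member's) goes from +4.6 kcal/mol to +3.5 kcal/mol and so moves by 1.1 kcal/mol. For the 38 pairs counted in this class, which 39 reactions make up, barriers move by 13.4 kcal/mol in the median, gaps by 0.6 kcal/mol, each taken without its sign; in eight of ten pairs the gap moves by 1.4 kcal/mol at most; among the 33 pairs with a called gap in electronic energy the order is the same in free energy for 28, the other way round for none and too close to call for 5; this pair is one of those counted. Turning to a further pair of the class, the gap in free energy is estimated as the gap in electronic energy, plus or minus 1.4 kcal/mol in eight cases of ten; a barrier by itself moves by 13.4 kcal/mol in the median, at least twice as far as a gap (0.6 kcal/mol); how true the harmonic treatment is lies outside these numbers. For this pair the gap's move is 1.1 kcal/mol: within the 1.4 kcal/mol that covers eight cases of ten; the pair's order holds: the vinyl member has the lower barrier in electronic energy and in free energy.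

How often such an estimate holds was counted on some computed cases of the class; for further cases it may hold less often.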